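In `COc1ccc(/[CH:6]=[N+:8](/C)[O-:1])cc1.FC(F)(F)[C:4]#[CH:2]>>COc1ccc([C@H:6]2[N:8](C)[O:1][CH:2]=[C:4]2C(F)(F)F)cc1`, the left-hand molecule is a nitrone. Its carbon C6 carries one hydrogen and a benzene ring, and that ring has a methoxy group at the position opposite C6. C6 is double-bonded to N8, which carries a methyl group and a formal positive charge. O1 sits on N8 as a terminal oxygen with a formal negative charge. The second molecule is a terminal alkyne. Its triple bond joins C4, which carries a trifluoromethyl group, to C2, which carries one hydrogen. Two new bonds join the molecules: C6-C4 forms between the nitrone carbon and the alkyne carbon with the trifluoromethyl group, and O1-C2 forms between the nitrone oxygen and the alkyne carbon with the hydrogen. In the same step, C6-N8 drops to a single bond and C4-C2 drops to a double bond. The product holds a new five-membered ring of C6, N8, O1, C2 and C4. N8 and O1 are formally neutral in it, and O1 now has two neighbours, N8 and C2. C6 now bears four single bonds to four different groups, which makes it a stereocentre. 43 reactions that we have computed ourselves make up a card (the numbers of one class's reactions, counted together) of this reaction's class: each is, as drawn, a 1,3-dipolar cycloaddition of a nitrone to an alkyne; all of them pair a nitrone with a terminal alkyne; where a reaction has more than one path, the card counts the one that bonds the substituted carbon of the alkyne to the carbon end of the dipole. From member to member of the card the group on the nitrone's carbon and the group on the triple bond change; as drawn they differ in nothing else. Measured from the separated molecules, every barrier here is an electronic energy at ωB97M-V/def2-TZVP//B3LYP-D3(BJ)/def2-SVP in the gas phase. With 9.8 kcal/mol as their median, eight of ten of the card's barriers fall between 7.8 kcal/mol and 16.5 kcal/mol. The card checks itself: one member is left out and estimated by the median of the rest, and so each in turn; the mean miss is 2.6 kcal/mol, and for 53% of the members the estimate comes within two kcal/mol. The estimate for this reaction is 9.9 kcal/mol: the median of the members beside it. Calculated, this reaction's barrier is 9.2 kcal/mol. Against the card's middle eight tenths this barrier lies inside the span. The estimate stands 0.7 kcal/mol too high, which is smaller than the 2.6 kcal/mol that the card errs by on the mean. At the saddle point, eight of ten of the card's reactions show C6-C4 at 2.22 Å to 2.32 Å; estimate 2.25 Å, calculation 2.30 Å; eight of ten of the card's reactions show O1-C2 at 1.95 Å to 2.09 Å; estimate 2.02 Å, calculation 1.97 Å.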